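`CC[N+:5]([B-:1](Cl)(Cl)[CH2:7][CH:9]=[CH2:6])=[CH2:4]>>CC[N:5]([B:1](Cl)Cl)[CH2:4][CH2:6][CH:9]=[CH2:7]`

`CC(C)(C)[N+:5]([B-:1](Cl)(Cl)[CH2:7][CH:9]=[CH2:6])=[CH2:4]>>CC(C)(C)[N:5]([B:1](Cl)Cl)[CH2:4][CH2:6][CH:9]=[CH2:7]`

Each of the two reactions drawn here, read from left to right, is a transfer of the allyl group from boron to the imine carbon within the adduct of an allylborane with an imine, over a ring of six, giving an aminoborane.

One change separates the two structures: N5 carries an ethyl group in the ethyl member and a tert-butyl group in the tert-butyl member. Everything else is drawn alike, so one description covers both. Each reactant is a single molecule with boron bonded to nitrogen. B1 holds two chlorines and the allyl chain and has a formal minus charge; N5 has a formal plus charge and a double bond to the methylene carbon C4. The allyl chain starts at C7, the carbon on boron, and runs through C9 to the terminal methylene C6, with the double bond drawn between C9 and C6. Reacting atoms, in ring order: B1, N5, C4, C6, C9, C7. C6-C4 forms and C7-B1 breaks. In the same step, C9-C7 rises to a double bond, while C6-C9 and N5-C4 each drop to a single bond. Note the position of the varied group: it sits on N5, a ring atom directly next to C4 and to B1, the carbon and the boron where the sigma bonds change. Each product is a neutral aminoborane: N5 carries the boron with its two chlorines, its ethyl or tert-butyl group, and a four-carbon chain running C4, C6, C9, C7, with a terminal alkene.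

At 1.0 kcal/mol or less a gap counts as too close to call; the numbers compared are barriers at B3LYP-D3(BJ)/def2-SVP in the gas phase; one set of geometries, from B3LYP-D3(BJ)/def2-SVP, serves both kinds of energy, and the harmonic frequencies come from there too; for either member a barrier is the height above the reactant at its lowest located minimum; for the free energies every molecule counts as an ideal gas at 1 atm and 298.15 K. The members are compared by their boat transition states, and the chair ones are left out.

In electronic energy one finds a barrier of 13.8 kcal/mol for the ethyl member and of 16.1 kcal/mol for the tert-butyl member: the ethyl member has the lower barrier, by 2.3 kcal/mol.

The barriers in free energy are 14.9 kcal/mol for the ethyl member and 17.4 kcal/mol for the tert-butyl member; the ethyl member's is the lower by 2.5 kcal/mol.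

The barriers move by +1.1 kcal/mol for the ethyl member and by +1.3 kcal/mol for the tert-butyl member between electronic energy and free energy; with its sign, as the tert-butyl member's barrier less the ethyl member's, the gap reads +2.3 kcal/mol and then +2.5 kcal/mol: a move of 0.2 kcal/mol.

With 213 pairs of 158 reactions of this class counted, the same change of the kind of energy moves a barrier by 1.6 kcal/mol in the median and a pair's gap by 0.3 kcal/mol, sizes without sign; eight of ten gaps move by 0.7 kcal/mol or less; taken over the 136 pairs whose gap is called in electronic energy: the same order in free energy in 123, the other order in none, too close to call in 13; this pair is one of those counted.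

As for a further pair of this class, the gap in electronic energy carries over to free energy as it is, within 0.7 kcal/mol in eight cases of ten; a single barrier is another matter: its median move, 1.6 kcal/mol, is at least twice the gap's, 0.3 kcal/mol; these numbers are on the change of the kind of energy alone, not on how true the harmonic treatment is.

With 0.2 kcal/mol, the move of this pair's gap lies within the allowance of 0.7 kcal/mol; and the order stands: the lower barrier is the ethyl member's in electronic energy and in free energy.

How often such an estimate holds was counted on some computed cases of the class; for further cases it may hold less often.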